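One step lies in front of me: `c12ccccc1c(/[CH:3]=[CH:6]\C(=O)OC)c(-c1sccc1)[nH]2.[CH:2]1=[CH:5]C[CH:8]=[CH:1]1>>c12c(c([nH]c1cccc2)-c1cccs1)[C@@H:3]1[C@@H:5]2[CH:2]=[CH:1][C@H:8]([C@@H:6]1C(=O)OC)C2`.

The forecaster reasoned that C3-C5 and C6-C8 would form in a single step. It reasoned that the ester group would make C3 the more electrophilic end of the alkene. On electronic grounds alone, C3-C5 should then be the shorter of the two at the transition state. Two things might temper that. The forecaster thought the indolyl group on C3 would impede the approach of C5, and its thienyl neighbour would add to that. The indole should also be a strong donor, and the forecaster mistakenly thought this would weaken the polarisation set up by the ester, which a donor on C3 in fact reinforces. The forecaster argued that the cis arrangement and the thienyl group would twist the indole out of the alkene plane. That twist should reduce its donation and leave the ester as the main acceptor. The forecaster concluded that a slight difference between the two lengths would remain, with C3-C5 the shorter.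

I stay with the forecaster for the height of the step. It reasoned from a simple acrylic ester adding to cyclopentadiene. It reasoned that the second substituent on the alkene would add cost. The forecaster thought some conjugation with the indole would be lost, which should raise the barrier as well. The forecaster judged that the cis geometry of the reactant would offset part of that rise. It expected dispersion contact between the large ring surface and the diene to offset part of it too.

Now I read the drawing myself. In the substrate, C6 carries the ester group and C3 carries the indole ring. In the cyclopentadiene, C5 and C8 are the ends of the diene. In the product, C3-C5 and C6-C8 are new bonds. C6-C3 drops to a single bond. C5-C2 and C1-C8 each drop to a single bond. C2-C1 becomes double.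

As drawn, the step is a Diels-Alder reaction.

The energies and geometries were obtained with a neural network potential, OrbMol v2. The potential was fitted to ωB97M-V/def2-TZVPD. A small network trained on similar steps at the potential's target DFT level corrected both geometries and energies. Before any energy, I fix the terms: the scale is gas-phase electronic energy, from the separated molecules.

What do I need next? A height. The climb comes out as an activation barrier of 17.3 kcal/mol. The blind forecast of 14.0 kcal/mol for the barrier turned out 3.3 kcal/mol too low. For the whole step, the calculation returns a reaction energy that comes to -24.6 kcal/mol between the separated, relaxed molecules of the two sides. The path was traced from a single initial conformer.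

I commit to the saddle point next, and I want the bonds there. GFN2-xTB provided the Wiberg bond orders and the charges. For the two new bonds, the saddle point shows a C3-C5 bond order of 0.36 at the saddle point and a C6-C8 bond order of 0.28. For the reacting double bonds, I find a C6-C3 bond order of 1.44, a C5-C2 bond order of 1.45 and a C1-C8 bond order of 1.49. Between C2 and C1 stands a C2-C1 bond order of 1.39.

That leaves the distances. The optimised structure has a C3-C5 length of 2.15 Å in the transition structure. The forecast of 2.20 Å for C3-C5 ended up 0.05 Å too long. C3-C5 in the transition state, 2.15 Å, is shorter than C6-C8, 2.26 Å. The blind forecast of 2.29 Å for C6-C8 at the saddle proved 0.03 Å too long. The carbonyl group on the alkene lies under the diene (endo), and the other approach is not told here.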